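`C=[C:9]=[N:4][C:7](N)(O)[C:6](C)=O`

How high is the barrier for this shift of an acetyl group, how far does it depend on the way it is computed, and what do I allow for on a next step of the same kind?

The bond to make is C6-C9 and the bond to break is C7-C6, in the reaction `C=[C:9]=[N:4][C:7](N)(O)[C:6](C)=O>>C=[C:9](/[N:4]=[C:7](\N)O)[C:6](C)=O`. Its class: steps of two public data sets, computed anew, in which bonds between the same elements form, break and change their order in the same pattern.

Let us read the left side slowly. C9 stands in the middle of a cumulated chain: a methylene end is double-bonded to C9, and C9 is double-bonded to N4. N4 carries a single bond to C7. C7 is a saturated carbon with four different neighbours: N4, an amino group, a hydroxyl group and C6. C6 is the carbonyl carbon of the acetyl group, and it holds its oxygen and a methyl group beside its bond to C7. Neither molecule contains a ring as drawn, and the two are isomers: every atom on the left stands again on the right.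

Now look at the right side. The acetyl group stays whole: its carbonyl and its methyl group are the same on both sides of the arrow. Along with the two bonds named above, C7-N4 rises to a double bond and C9-N4 drops to a single bond. C9 now bears the acetyl group beside its methylene end and N4, and C7 bears the amino group, the hydroxyl group and N4. At the saddle point, the reacting atoms C6, C7, N4 and C9 form a ring of four atoms.

Gas phase, electronic energies, barriers from the minimum at the reactant end of the path; the geometries come from B3LYP-D3(BJ)/def2-SVP. The barrier of this step: 73.3 kcal/mol at M06-2X/def2-TZVP; 74.1 kcal/mol at ωB97M-V/def2-TZVP; the move, +0.8 kcal/mol. Over 135 steps of the class, computed alike, that change has a median of +0.7 kcal/mol; its middle eight tenths run from -1.7 kcal/mol to +2.5 kcal/mol: this step lies inside that span. The barrier at M06-2X/def2-TZVP with the class's median added came within 2.4 kcal/mol of the barrier at ωB97M-V/def2-TZVP in eight of ten or more of these steps: allow for as much on a next step of the class. For this step too the sum came within the allowance: 74.0 kcal/mol, 0.1 kcal/mol from its barrier at ωB97M-V/def2-TZVP; taken as it is, the barrier at M06-2X/def2-TZVP misses that at ωB97M-V/def2-TZVP by 0.8 kcal/mol; this step is itself among the 135 steps counted.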